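Read the groups off this step as drawn: `C[N:7]=[CH2:1].C[N:9](N)[CH2:2]C>>C[N:7]([CH2:1][N:9](C)N)[CH2:2]C`. The steps of its class are taken from two public data sets and computed anew: those in which the same pattern of bonds between the same elements forms, breaks and changes in order.

The first molecule, `[CH2:1]=[N:7]C`, is an imine. N7 carries a methyl group and is double-bonded to C1, a methylene end that bears two hydrogens and no other group. The second molecule, `C[CH2:2][N:9](C)N`, is a hydrazine with both of its carbon groups on the same nitrogen. N9 carries three groups: a methyl group, an amino group and an ethyl group. The ethyl group is attached through C2, its methylene carbon, which bears two hydrogens and the methyl end of that ethyl group. The amino nitrogen stands next to N9 and keeps both of its hydrogens. It is a neighbour of the reacting atoms and takes no part in the bond changes as drawn, and the same goes for the methyl groups on N7 and N9. No atom carries a formal charge in any of the three structures.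

Two bonds form, one breaks and one changes its order. N9-C1 forms and joins the hydrazine to the imine carbon. C2-N7 forms and joins the ethyl group to the imine nitrogen. C2-N9 breaks, so the ethyl group ends up on N7. C1-N7 drops to a single bond. At the saddle point the reacting atoms N9, C1, N7 and C2 form a ring of four atoms. The product, `C[CH2:2][N:7](C)[CH2:1][N:9](C)N`, has a new methylene link, C1, between N7 and N9: N7 now bears methyl, ethyl and that link, and N9 bears methyl, amino and that link.

Both barriers are electronic energies in the gas phase, counted from the separated molecules, on geometries from B3LYP-D3(BJ)/def2-SVP. 73.8 kcal/mol at B3LYP/def2-SVP, 66.0 kcal/mol at B3LYP-D3(BJ)/def2-SVP: this step's barrier moves by -7.8 kcal/mol between the two. Eight of ten of the 106 steps of its class computed alike show a move between -8.1 kcal/mol and -5.1 kcal/mol, with a median of -6.7 kcal/mol: this step lies inside that span. In eight of ten or more of these steps the class's median, added to the barrier at B3LYP/def2-SVP, gave the barrier at B3LYP-D3(BJ)/def2-SVP to within 1.6 kcal/mol: on a next step of the class computed alike allow for that much. This step's own sum, 67.1 kcal/mol, misses its barrier at B3LYP-D3(BJ)/def2-SVP by 1.1 kcal/mol: within the allowance; with nothing added the two barriers lie 7.8 kcal/mol apart; this step is one of the 106 steps counted.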